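How far is the barrier of this step corrected, and what margin do I keep on a further step like it?

Let us take it patiently, from the drawing: `C[CH:1](C)[N:2]1C[CH2:6]1>>C[C:1](C)=[N+:2]1C[CH-:6]1.[H][H]`. The reactant, `C[CH:1](C)[N:2]1C[CH2:6]1`, is a three-membered ring of one nitrogen and two carbons, and N2 carries an isopropyl group. C1 is the carbon of that group bonded to N2: two methyl groups sit on it, and H1 is its one hydrogen. C6 is a ring carbon bonded to N2, and it carries H6 and a second hydrogen.

The steps classed with this one are steps that start from one molecule, taken from two public data sets and computed anew; they share one pattern of bonds with it: a hydrogen-hydrogen bond forms, two carbon-hydrogen bonds break and a carbon-nitrogen single bond becomes a double bond. Of a structure only the changing bonds, and which of them have an atom in common, decide on membership; 7 non-hydrogen atoms is the largest member's size.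

In this molecule the two hydrogens in question stand on two of the carbons bonded to N2. C1-H1 breaks and C6-H6 breaks in the same step, and H1-H6 forms, which gives a separate molecule, `[H][H]`. What is new in the other product, `C[C:1](C)=[N+:2]1[CH-:6]C1`, is the C1-N2 bond, which rises to a double bond. C1 now bears two methyl groups and N2 and no hydrogen, N2 bears a formal positive charge, and C6 bears a formal negative charge and one hydrogen.

B3LYP-D3(BJ)/def2-SVP, gas phase, for energies, geometries and harmonic frequencies alike; in this class one molecule passes through the saddle point, and both barriers count from the minimum at the reactant end of the path. No vibration is ever at rest; what all of them keep at absolute zero is the zero-point energy, and its change enters the barrier. This step's barrier goes from 78.0 kcal/mol in electronic energy to 71.7 kcal/mol with zero-point energy: by -6.3 kcal/mol. 40 steps counted for the class: a median correction of -6.0 kcal/mol, four in five between -6.4 kcal/mol and -5.3 kcal/mol; this step's correction lies inside that range. An estimate for a further step of the class: its electronic barrier with 6.0 kcal/mol taken off, give or take 0.7 kcal/mol; at least four counted steps in five bear that out. Here: 72.0 kcal/mol with the median correction, 71.7 kcal/mol by the calculation: 0.3 kcal/mol apart, inside the margin. With the geometries unchanged, a better level, ωB97M-V/def2-TZVP, gives this step an electronic barrier of 87.0 kcal/mol.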